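The case is `COc1cccc(C[C:7]#[CH:6])c1.C[S:2][OH:1]>>COc1cccc(C/[CH:7]=[CH:6]/[S@:2](C)=[O:1])c1`. On the left, C6 is the terminal alkyne carbon and carries one hydrogen of its own. Its neighbour C7 carries a methylene group, and that group links it to a benzene ring with a methoxy group in the meta position. The second molecule, `C[S:2][OH:1]`, has a methyl group on S2; S2 is bonded to O1, and O1 bears H1. On the right, S2 is bonded to C6, the former H1 is bonded to C7, and O1 remains on S2 as the sulfoxide oxygen. Two bonds form, C6-S2 and C7-H1, and one breaks, O1-H1. C7-C6 is drawn triple on the left and double on the right, and S2-O1 goes from single to double. The benzene ring, the methoxy group and the methylene group keep all their drawn bonds.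

The step drawn here, read from left to right, is a syn addition of a sulfenic acid to an alkyne over five centres, giving the vinyl sulfoxide.

Three questions are open. How high does the saddle point lie above the separated molecules? What energy separates the two sides of the step? And how far do these numbers differ from level to level?

The saddle point and the minima on both sides were optimised at B3LYP-D3(BJ)/def2-SVP, and every other level named below is a single point on those geometries. The level is B3LYP-D3(BJ)/def2-SVP in the gas phase, the energies are given in electronic energy and a barrier is counted from the separated molecules, unless something else is named. The geometry's own level yields a barrier of 9.7 kcal/mol above the separated molecules, in electronic energy at B3LYP-D3(BJ)/def2-SVP in the gas phase. For the step as a whole, the calculation arrives at a reaction energy that comes to -27.4 kcal/mol between the separate, relaxed molecules of the two sides, in electronic energy at B3LYP-D3(BJ)/def2-SVP in the gas phase.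

The next level stays with the same functional and takes another basis set. There the saddle point stands at a barrier of 9.9 kcal/mol above the separated molecules, in electronic energy at B3LYP-D3(BJ)/6-31G(d)//B3LYP-D3(BJ)/def2-SVP in the gas phase. The two sides of the step are separated by a reaction energy that comes to -32.8 kcal/mol between the separate, relaxed molecules of the two sides, in electronic energy at B3LYP-D3(BJ)/6-31G(d)//B3LYP-D3(BJ)/def2-SVP in the gas phase. Set against the starting level, going from B3LYP-D3(BJ)/def2-SVP to B3LYP-D3(BJ)/6-31G(d)//B3LYP-D3(BJ)/def2-SVP, in electronic energy in the gas phase, moves the barrier, counted from the separated molecules, by 0.2 kcal/mol: the two values count as about the same.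

Now the functional is exchanged, and the basis set of the geometry's level is kept. ωB97X-D/def2-SVP assigns the step a barrier of 14.3 kcal/mol above the separated molecules, in electronic energy at ωB97X-D/def2-SVP//B3LYP-D3(BJ)/def2-SVP in the gas phase. Its overall energy change is a reaction energy that comes to -26.7 kcal/mol between the separate, relaxed molecules of the two sides, in electronic energy at ωB97X-D/def2-SVP//B3LYP-D3(BJ)/def2-SVP in the gas phase. Set against the starting level once more, going from B3LYP-D3(BJ)/def2-SVP to ωB97X-D/def2-SVP//B3LYP-D3(BJ)/def2-SVP, in electronic energy in the gas phase, raises the barrier, counted from the separated molecules, by 4.6 kcal/mol.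

The next level retains that second functional with a different basis set. This single point comes to a barrier of 18.1 kcal/mol above the separated molecules, in electronic energy at ωB97X-D/6-311+G(d,p)//B3LYP-D3(BJ)/def2-SVP in the gas phase. Between reactants and product it places a reaction energy that comes to -25.4 kcal/mol between the separate, relaxed molecules of the two sides, in electronic energy at ωB97X-D/6-311+G(d,p)//B3LYP-D3(BJ)/def2-SVP in the gas phase. Against the starting level, going from B3LYP-D3(BJ)/def2-SVP to ωB97X-D/6-311+G(d,p)//B3LYP-D3(BJ)/def2-SVP, in electronic energy in the gas phase, raises the barrier, counted from the separated molecules, by 8.4 kcal/mol.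

The remaining level brings a third functional and a further basis set. On the same geometries, the saddle point has a barrier of 15.5 kcal/mol above the separated molecules, in electronic energy at ωB97M-V/def2-TZVP//B3LYP-D3(BJ)/def2-SVP in the gas phase. The step as a whole carries a reaction energy that comes to -32.5 kcal/mol between the separate, relaxed molecules of the two sides, in electronic energy at ωB97M-V/def2-TZVP//B3LYP-D3(BJ)/def2-SVP in the gas phase. For this last single point, going from B3LYP-D3(BJ)/def2-SVP to ωB97M-V/def2-TZVP//B3LYP-D3(BJ)/def2-SVP, in electronic energy in the gas phase, raises the barrier, counted from the separated molecules, by 5.8 kcal/mol.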